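`C[B:3](C)[CH2:6]/[CH:8]=[CH:1]/c1ccc([N+](=O)[O-])cc1`

B3-C1 is the new bond that forms and B3-C6 is the bond that breaks, and both can be read off this drawing: `C[B:3](C)[CH2:6]/[CH:8]=[CH:1]/c1ccc([N+](=O)[O-])cc1>>C[B:3](C)[C@@H:1](c1ccc([N+](=O)[O-])cc1)[CH:8]=[CH2:6]`. The step drawn here, read from left to right, is a 1,3-borotropic shift of an allylboron compound.

Take the reactant atom by atom, beginning at the boron. B3 carries two methyl groups and the methylene carbon C6, which makes three carbons on boron, and it has no formal charge. C6 is joined to C8, and C8 is joined to C1 by a double bond drawn trans. C8 bears one hydrogen. C1 also bears one hydrogen, and its third neighbour is a benzene ring with a nitro group in the para position. The formal charges in the drawing, plus on the nitro nitrogen and minus on one of its oxygens, stay in that group on both sides of the arrow. The ring and the nitro group appear nowhere in the list of changing bonds, and neither do the two methyl groups, which stay on boron throughout. The reacting atoms are B3, C6, C8 and C1.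

In this step, B3-C1 forms and B3-C6 breaks. Along the chain, C6-C8 rises to a double bond and C8-C1 drops to a single bond. No hydrogen changes its carbon. What is new in the product, `[CH2:6]=[CH:8][C@@H:1]([B:3](C)C)c1ccc([N+](=O)[O-])cc1`, is a terminal double bond with C6 as its methylene end, and a stereocentre at C1, drawn as one configuration. C1 now bears B3, C8, the nitro-substituted ring and its hydrogen, and B3 again bears three carbons.

Both barriers are electronic energies in the gas phase, counted from the reactant at its lowest located minimum, on geometries from B3LYP-D3(BJ)/def2-SVP. From B3LYP-D3(BJ)/def2-SVP to B3LYP-D3(BJ)/def2-TZVP this step's barrier goes from 16.2 kcal/mol to 17.8 kcal/mol: by +1.6 kcal/mol. Its class, 47 steps computed alike, has a median of +2.2 kcal/mol for that change, with eight of ten from +1.4 kcal/mol to +2.6 kcal/mol: this step lies inside that span. A next step of this class computed alike: its barrier at B3LYP-D3(BJ)/def2-SVP plus the class's median, give or take 0.8 kcal/mol, is what to expect at B3LYP-D3(BJ)/def2-TZVP: it held in eight of ten or more of these steps. On this step itself 16.2 kcal/mol with the median added gives 18.4 kcal/mol, 0.6 kcal/mol from the 17.8 kcal/mol at B3LYP-D3(BJ)/def2-TZVP: within that allowance.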